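`[N-:8]=[N+:3]=[O:2].CC(=O)OCC[C:6]#[CH:7]`

Let us start with the ring of five atoms in which the bonds change: O2, N3, N8, C6 and C7. You can find all five in the reaction as drawn, `[N-:8]=[N+:3]=[O:2].CC(=O)OCC[C:6]#[CH:7]>>CC(=O)OCC[c:6]1[n:8][n:3][o:2][cH:7]1`. As drawn, from left to right, this step is a 1,3-dipolar cycloaddition of nitrous oxide to an alkyne.

Take a moment with the labels; everything below uses them. Read the left side with me. In the nitrous oxide, N3 stands in the middle with a formal positive charge. It is bonded to O2 on one side and, on the other, to N8, which has a formal negative charge. In the alkyne, C6 and C7 share the triple bond. C7 carries a hydrogen, and C6 carries the chain of two methylene groups that leads to the ester group.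

Now read the right side. O2 is bonded to C7 and N8 is bonded to C6, so a five-membered ring has closed, with N3 between O2 and N8. The hydrogen is still on C7. The chain and the ester group are drawn alike on both sides, and you can leave them aside. Count the new bonds, and you find that two form: O2-C7 and N8-C6. Those are the two you will watch as we walk from the left side of the reaction to the right.

You need two conventions for the walk. For the energies, unless the sentence names something else, read every energy as electronic energy at B3LYP-D3(BJ)/def2-SVP in the gas phase and every barrier as measured from the complex of the two partners. For the bonds, bond orders are Wiberg bond orders in the IAO basis. The path has a single stage.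

Put your eye on O2-C7 and N8-C6: the point at 5% of the stretch of the path in which the bonds change has an electronic energy at B3LYP-D3(BJ)/def2-SVP in the gas phase of 19.2 kcal/mol above the complex of the two partners, with 2.36 Å for O2-C7 (bond order 0.08), 2.37 Å for N8-C6 (0.09).

Where does the transition state lie? The transition state lies at 34% of the stretch of the path in which the bonds change.

How high is it? You are looking at a barrier of 28.9 kcal/mol above the complex of the two partners, in electronic energy at B3LYP-D3(BJ)/def2-SVP in the gas phase. On the same geometry, the second method gives a barrier of 32.6 kcal/mol above the complex of the two partners, in electronic energy at ωB97M-V/def2-TZVP//B3LYP-D3(BJ)/def2-SVP in the gas phase.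

How far have the two forming bonds come there? At the transition state the two forming bonds stand, on average, at 28% of their change in bond order; under 40% counts as early and over 60% as late, so it is early; the per cent of the stretch measures something else, the place on the way.

Now go to the atoms O2, C7, N8 and C6 once more: the point at 97% of the stretch of the path in which the bonds change has an electronic energy at B3LYP-D3(BJ)/def2-SVP in the gas phase of 31.4 kcal/mol below the complex of the two partners, with 1.44 Å for O2-C7 (bond order 1.07), 1.43 Å for N8-C6 (1.16). The point at 97% of that stretch is not the path's end: its energy stands 7.3 kcal/mol above the minimum at the product end of the path. The step as a whole has a reaction energy of -38.7 kcal/mol between the minima at the two ends of the path, in electronic energy at B3LYP-D3(BJ)/def2-SVP in the gas phase.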